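Ethoxy member: `CCO[C:1]1=[CH:5][CH:3]=[CH:4][C:2](C)(C)[S:7]1>>CCO[C:1](/[CH:5]=[CH:3]\[CH:4]=[C:2](C)C)=[S:7]`. 4-chlorophenyl member: `C[C:2]1(C)[CH:4]=[CH:3][CH:5]=[C:1](c2ccc(Cl)cc2)[S:7]1>>C[C:2](C)=[CH:4]/[CH:3]=[CH:5]\[C:1](c1ccc(Cl)cc1)=[S:7]`. The two reactions drawn here belong to one class: read from left to right, each is a six-electron ring opening of a 2H-thiopyran, in which the bond from sulfur to the saturated ring carbon breaks, to an open-chain thiocarbonyl compound with a cis middle double bond.

The single change between the two structures is the group on C1: an ethoxy group, attached through its oxygen, in the ethoxy member; a 4-chlorophenyl ring, attached through the carbon para to chlorine, in the 4-chlorophenyl member. Everything else in the two drawings is identical, labels included, so one account does for both.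

Each reactant is a six-membered ring of one sulfur and five carbons. Going round from sulfur, the ring reads S7, C1, C5, C3, C4, C2, and back to S7. Double bonds sit at C5-C1 and C4-C3. C2 is the saturated carbon and carries two methyl groups.

Now the bond changes. S7-C2 breaks, no new bond forms between separate atoms, and the ring opens. The rest is a shift of double bonds along the atoms of the old ring. S7-C1 rises to a double bond. C5-C1 drops to a single bond. C3-C5 rises to a double bond. C4-C3 drops to a single bond. C2-C4 rises to a double bond.

Where the varied group sits: C1 stands next to S7, one end of the breaking bond, and two bonds from C2 through S7. C1 is also an end of S7-C1 and of C5-C1. The link from C1 to the group itself is drawn alike on both sides.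

Each product is an open chain. S7 ends up bonded to C1 alone, C1 still holds its ethoxy or 4-chlorophenyl group, and the chain runs through C5, C3 and C4 to C2, which ends it with its two methyl groups.

All barriers here are electronic energies in the gas phase; the two barriers have the same kind of zero: the reactant at its lowest located minimum; the geometries come from B3LYP-D3(BJ)/def2-SVP for both levels; gaps of 1.0 kcal/mol or less are left uncalled.

At M06-2X/def2-TZVP one finds a barrier of 24.4 kcal/mol for the ethoxy member and of 31.2 kcal/mol for the 4-chlorophenyl member: the ethoxy member has the lower barrier, by 6.8 kcal/mol.

For the ethoxy member the barrier at ωB97M-V/def2-TZVP is 25.4 kcal/mol, for the 4-chlorophenyl member it is 32.4 kcal/mol; the gap is 7.0 kcal/mol, and the lower barrier is the ethoxy member's.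

Between M06-2X/def2-TZVP and ωB97M-V/def2-TZVP the two barriers move by +1.0 kcal/mol (the ethoxy member) and +1.2 kcal/mol (the 4-chlorophenyl member); the 4-chlorophenyl member's barrier less the ethoxy member's makes a gap of +6.8 kcal/mol before the change and of +7.0 kcal/mol after, a move of 0.2 kcal/mol.

Across 263 counted pairs of 242 reactions in this class, a barrier's move has a median size of 1.2 kcal/mol, a gap's move one of 0.2 kcal/mol, and eight of ten gaps move by no more than 0.4 kcal/mol; among the 154 pairs with a called gap at M06-2X/def2-TZVP the order is the same at ωB97M-V/def2-TZVP for 148, the other way round for none and too close to call for 6; the count takes in this pair too.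

If a further pair of this class is in question, carry the gap over from M06-2X/def2-TZVP to ωB97M-V/def2-TZVP unchanged and allow 0.4 kcal/mol, which covers eight cases of ten; a single barrier is another matter: its median move, 1.2 kcal/mol, is at least twice the gap's, 0.2 kcal/mol; the 0.4 kcal/mol comes from the spread of the gaps' moves and says nothing of the error of either level.

With 0.2 kcal/mol, the move of this pair's gap lies within the allowance of 0.4 kcal/mol; and the order stands: the lower barrier is the ethoxy member's at M06-2X/def2-TZVP and at ωB97M-V/def2-TZVP.

How often such an estimate holds was counted on some computed cases of the class; for further cases it may hold less often.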